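On the left of `C[C:6](=O)[O:4]/[CH:9]=[CH:1]\[CH:8]=[N:5]\C1OCCO1>>C[C:6](=O)[N:5](C1OCCO1)/[CH:8]=[CH:1]\[CH:9]=[O:4]`, the acetyl carbon C6 bears a methyl group and a carbonyl oxygen and is bonded to O4. O4 is in turn bonded to C9, one end of the chain C9, C1 and C8, in which C9 and C1 are doubly bonded. At the other end of that chain, C8 is doubly bonded to N5, and N5 carries a ring carbon bonded to two oxygens. That ring has five members. On the right, C6 sits on N5, and O4 is a carbonyl oxygen on C9. N5-C6 forms and O4-C6 breaks. C1-C9 drops to a single bond and C8-C1 rises to a double bond. C9-O4 rises to a double bond, and N5-C8 drops to a single bond.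

As drawn, from left to right, this step is a 1,5-shift of an acyl group from oxygen to nitrogen.

The forecaster pictured N5 attacking C6, with C6 becoming roughly tetrahedral in the transition state. The forecaster thought N5 a good nucleophile, slightly weakened by the two oxygens on the ring carbon. The forecaster reasoned that charge leaving with O4 would spread along the chain to C1 and ease the transfer. The forecaster judged that this relief would only partly offset the cost of a tetrahedral carbon in a cyclic transfer in the gas phase. One would expect the amide carbonyl of the product to be more stable than the ester carbonyl of the reactant. The forecaster reasoned that a conjugated aldehyde should be more stable than an imine of comparable substitution, and that the step should run downhill.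

Barriers are counted from the reactant at its lowest located minimum; unless something else is named they are given in electronic energy, in the gas phase, at ωB97M-V/def2-TZVP//B3LYP-D3(BJ)/def2-SVP. The calculation places the saddle point at a barrier of 14.9 kcal/mol in electronic energy above the reactant at its lowest located minimum at ωB97M-V/def2-TZVP//B3LYP-D3(BJ)/def2-SVP in the gas phase. The blind forecast of 28.0 kcal/mol for the barrier in electronic energy above the reactant at its lowest located minimum at ωB97M-V/def2-TZVP//B3LYP-D3(BJ)/def2-SVP in the gas phase came out 13.1 kcal/mol too high.

A further starting point is the minimum at the reactant end of the path, which carries a barrier of 12.7 kcal/mol in electronic energy above the minimum at the reactant end of the path at ωB97M-V/def2-TZVP//B3LYP-D3(BJ)/def2-SVP in the gas phase.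

With the saddle point and the minima on both sides kept as optimised at B3LYP-D3(BJ)/def2-SVP, the barrier in electronic energy above the reactant at its lowest located minimum in the gas phase comes to 10.6 kcal/mol at B3LYP-D3(BJ)/def2-SVP, 14.4 kcal/mol at B3LYP-D3(BJ)/def2-TZVP, 14.2 kcal/mol at M06-2X/6-31G(d), 14.0 kcal/mol at PBE0-D3(BJ)/def2-TZVP and 14.9 kcal/mol at ωB97M-V/def2-TZVP. Set against B3LYP-D3(BJ)/def2-SVP, B3LYP-D3(BJ)/def2-TZVP//B3LYP-D3(BJ)/def2-SVP raises the barrier, counted from the reactant at its lowest located minimum, by 3.8 kcal/mol, both in electronic energy in the gas phase. In the same comparison, set against B3LYP-D3(BJ)/def2-SVP, M06-2X/6-31G(d)//B3LYP-D3(BJ)/def2-SVP raises the barrier, counted from the reactant at its lowest located minimum, by 3.6 kcal/mol, both in electronic energy in the gas phase. Likewise, set against B3LYP-D3(BJ)/def2-SVP, PBE0-D3(BJ)/def2-TZVP//B3LYP-D3(BJ)/def2-SVP raises the barrier, counted from the reactant at its lowest located minimum, by 3.4 kcal/mol, both in electronic energy in the gas phase.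

The step has a reaction energy in electronic energy between the minima at the two ends of the path at ωB97M-V/def2-TZVP//B3LYP-D3(BJ)/def2-SVP in the gas phase that comes to -0.5 kcal/mol. The geometry's own level gives a reaction energy in electronic energy between the minima at the two ends of the path at B3LYP-D3(BJ)/def2-SVP in the gas phase that comes to -2.9 kcal/mol. The calculation also yields a reaction energy in electronic energy between the separate, relaxed molecules of the two sides at ωB97M-V/def2-TZVP//B3LYP-D3(BJ)/def2-SVP in the gas phase that comes to -2.7 kcal/mol. The blind forecast of -12.0 kcal/mol for the reaction energy in electronic energy between the separate, relaxed molecules of the two sides at ωB97M-V/def2-TZVP//B3LYP-D3(BJ)/def2-SVP in the gas phase came out 9.3 kcal/mol too low.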